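Question: how high is the barrier when `C/[CH:4]=[CH:3]\C` and `[CH:1]#[C:7][N:8]=[O:6]` close to the ring `CC1C=C=NOC1C`, and what does the transition state look like?

The forecaster could see the drawn structures, the list of bonds that change, the method and the medium. It could see no energy, no length and no bond order. The drawn structures say this much. Partner A is `C/[CH:4]=[CH:3]\C`, which bears C3 and C4, and partner B is `[CH:1]#[C:7][N:8]=[O:6]`, which bears C1, O6, C7 and N8. The labelled reaction is `C/[CH:4]=[CH:3]\C.[O:6]=[N:8][C:7]#[CH:1]>>C[CH:4]1[O:6][N:8]=[C:7]=[CH:1][CH:3]1C`. The bond C3-C1 forms and the bond C4-O6 forms, and with them a six-membered ring closes in the product. In that ring C7 is doubly bonded to C1 on one side and to N8 on the other.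

From these structures the forecaster reasoned toward four guesses. It pictured partner B as a four-atom unit that would add across the double bond of partner A in one event. The forecaster thought that the terminal carbon C1 would be the end of partner B that the alkene attacks mainly. It therefore expected the carbon-carbon contact to be the closer of the two at the transition state, and it expected the carbon-oxygen contact to be the more distant one. On the barrier, the forecaster argued that nitroso units of this kind should react readily. It also reasoned that the cumulated double bonds inside the product ring should come at a cost and should push the barrier upward. The forecaster assumed a strong release of energy because two pi bonds would become two sigma bonds. It concluded that the transition state should come early, with both new bonds still long.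

Now to the calculation, beginning with geometry. The reacting atoms form a ring of six atoms at the saddle point, which carries a single imaginary frequency of 380i cm-1. The optimised structure has C3-C1 at 2.11 Å at the transition state. On this distance, the forecast of 2.15 Å for C3-C1 was 0.04 Å too long, which counts as a hit. For reference, the finished bond shows C3-C1 at 1.52 Å at the product end of the path. The second contact is found with C4-O6 at 2.38 Å at the transition state. The forecast of 2.45 Å for C4-O6 was 0.07 Å too long, which counts as a hit. In the ring as made, the calculation has C4-O6 at 1.45 Å at the product end of the path.

How far have the bonds come? A convention is needed here: by bond order is meant the Wiberg bond order in the IAO basis, by charge the IAO charge, at B3LYP-D3(BJ)/def2-SVP. In these terms, C3-C1 stands at 38% of its change in bond order at the transition state, and C4-O6 stands at 23% of its change in bond order. Over both, the two forming bonds have made 30% of their change in bond order on average. The double bond of partner A keeps a bond order of 1.52 for C3-C4, and the triple bond of partner B keeps a bond order of 2.33 for C7-C1. As to where the saddle point lies on the path, the blind forecast that the transition state would be early holds: the saddle point is early.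

Charge moves between the molecules as well: partner A has given up 0.24 e of charge at the transition state. The orbital energies can be set beside this, for the gap from the HOMO of partner B to the LUMO of partner A at B3LYP-D3(BJ)/def2-SVP, 7.5 eV, is larger than the gap from the HOMO of partner A to the LUMO of partner B at B3LYP-D3(BJ)/def2-SVP, 3.0 eV.

What remains is the energy. For all that follows, energies are given in electronic energy at M06-2X/def2-TZVP//B3LYP-D3(BJ)/def2-SVP in the gas phase, unless something else is named, and a barrier is counted from the complex of the two partners. Between the two ends, the calculation yields a reaction energy of -30.8 kcal/mol in electronic energy between the minima at the two ends of the path at M06-2X/def2-TZVP//B3LYP-D3(BJ)/def2-SVP in the gas phase. The climb from the complex to the saddle point comes out as a 22.8 kcal/mol barrier in electronic energy above the complex of the two partners at M06-2X/def2-TZVP//B3LYP-D3(BJ)/def2-SVP in the gas phase. The blind forecast of 18.0 kcal/mol for the barrier in electronic energy above the complex of the two partners at M06-2X/def2-TZVP//B3LYP-D3(BJ)/def2-SVP in the gas phase was 4.8 kcal/mol too low.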